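The bonds to be made and broken stand in `C/[N:8]=[CH:5]\O.C=[CH:4][N:6](C)C>>C=[CH:4][N:8](C)[C@H:5](O)[N:6](C)C`: N6-C5 and C4-N8 form, N6-C4 breaks, and C5-N8 drops to a single bond. On the left, N8 carries a methyl group and C5 a hydroxyl group, while C4 carries a methylene end and N6, the nitrogen with two methyl groups. On the right, C5 holds the hydroxyl group, N8 and N6, and C4, still joined to its methylene end, stands on N8. N6 has thus passed from C4 to C5. The saddle point of this exchange, in which the reacting atoms C4, N6, C5 and N8 form a ring of four atoms, was optimised at B3LYP-D3(BJ)/def2-SVP in the gas phase, along with the minima on both sides. Every other level here is a single point on those geometries.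

How high does this saddle point lie above the separated molecules, how far does that number differ from level to level, and what part does the dispersion term play in it? Energies are given in electronic energy at B3LYP-D3(BJ)/def2-SVP in the gas phase, unless something else is named, and a barrier is counted from the separated molecules. For the optimised saddle point, the calculation finds a 53.8 kcal/mol barrier in electronic energy above the separated molecules at B3LYP-D3(BJ)/def2-SVP in the gas phase. The first single point yields a 61.4 kcal/mol barrier in electronic energy above the separated molecules at B3LYP/def2-SVP//B3LYP-D3(BJ)/def2-SVP in the gas phase. The second single point comes to a 53.6 kcal/mol barrier in electronic energy above the separated molecules at ωB97M-V/def2-TZVP//B3LYP-D3(BJ)/def2-SVP in the gas phase.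

Set against the geometry's own level, these numbers leave two shifts to state. At B3LYP-D3(BJ)/def2-SVP, in electronic energy, the D3(BJ) dispersion term lowers the barrier, counted from the separated molecules, by 7.6 kcal/mol. Going from B3LYP-D3(BJ)/def2-SVP to ωB97M-V/def2-TZVP//B3LYP-D3(BJ)/def2-SVP, in electronic energy in the gas phase, moves the barrier, counted from the separated molecules, by 0.2 kcal/mol, which counts as about the same.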